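`C/[CH:9]=[N+:5](/C)[O-:4].FC(F)C[C:6]#[CH:2]>>C[C@@H:9]1[N:5](C)[O:4][C:6](CC(F)F)=[CH:2]1`

`C=C/[CH:9]=[N+:5](/C)[O-:4].FC(F)C[C:6]#[CH:2]>>C=C[C@@H:9]1[N:5](C)[O:4][C:6](CC(F)F)=[CH:2]1`

One class holds both reactions shown: taken from left to right as drawn, either one is a 1,3-dipolar cycloaddition of a nitrone to an alkyne.

One group separates the two reactions: the methyl member has a methyl group on C9 where the vinyl member has a vinyl group. On the left-hand side of each reaction stand two molecules: a nitrone, with C9 doubly bonded to N5 and N5 singly bonded to O4, and the alkyne, with its triple bond between C2 and C6 at the end of the chain that carries the two fluorines. On the right-hand side stands one molecule, a five-membered ring running C9, N5, O4, C6, C2 and back to C9. Two bonds are new there, in both members: C9-C2 and O4-C6. No pair of bonded atoms comes apart. C9-N5 drops to a single bond. C2-C6, triple on the left, is a double bond on the right. The positive charge on N5 and the negative charge on O4 of the left-hand side are gone on the right-hand side. The changed group sits directly on C9, an atom whose bonds change, on both sides: on the nitrone carbon at the left, and on the ring carbon between N5 and C2 at the right.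

A difference of 1.0 kcal/mol or less is too close to call; above that, the lower reaction energy is the more negative or less positive one; only the level changes; the reaction energies stay electronic and in the gas phase; reactants and products keep the structures optimised at B3LYP-D3(BJ)/def2-SVP, at whichever level their energy is computed; either member's reaction energy is a difference between the separate, relaxed molecules of the two sides: right-hand side less left-hand side.

For the reaction energy at B3LYP-D3(BJ)/def2-SVP the calculation returns -50.9 kcal/mol for the methyl member and -44.6 kcal/mol for the vinyl member: the methyl member is lower in reaction energy by 6.3 kcal/mol.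

Taken at B3LYP-D3(BJ)/def2-TZVP, the reaction energy is -43.0 kcal/mol in the methyl member's case and -37.5 kcal/mol in the vinyl member's; the methyl member's reaction energy is the lower of the two, by 5.5 kcal/mol.

Run the vinyl member's reaction forwards and the methyl member's backwards, on paper: the energy of that exchange is the vinyl member's reaction energy less the methyl member's.

The shifts from B3LYP-D3(BJ)/def2-SVP to B3LYP-D3(BJ)/def2-TZVP are +7.9 kcal/mol (the methyl member) and +7.1 kcal/mol (the vinyl member); with its sign, the difference is +6.3 kcal/mol before and +5.5 kcal/mol after the change, 0.8 kcal/mol apart.

Within the class (482 counted pairs from 461 reactions), the median sizes are 7.5 kcal/mol for the shift of a reaction energy and 0.6 kcal/mol for the change of a difference; in eight pairs out of ten the change stays at 1.1 kcal/mol or less; a lower member is named at B3LYP-D3(BJ)/def2-SVP in 315 pairs; at B3LYP-D3(BJ)/def2-TZVP that member stays lower in 285, gives way in none, and the call is too close in 30; the pairs counted for the class include this pair.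

On a further pair from this class, take the difference at B3LYP-D3(BJ)/def2-TZVP to be its value at B3LYP-D3(BJ)/def2-SVP: within 1.1 kcal/mol of that value eight times out of ten; the lower member stays the lower in 285 of 315 pairs that can be ranked; for a single reaction energy the median shift is 7.5 kcal/mol: at least twice a difference's 0.6 kcal/mol; whether either level is right in itself, these counts do not say.

For this pair the rule is off by 0.8 kcal/mol, a miss within the 1.1 kcal/mol that covers eight pairs in ten; the ranking is the same both times: the methyl member lies lower at B3LYP-D3(BJ)/def2-SVP and at B3LYP-D3(BJ)/def2-TZVP.

How often such an estimate holds was counted on some computed cases of the class; for further cases it may hold less often.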